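In `COC[C:4]1=[CH:5][C@H:6](c2ccccc2)[N:3]=[N:7][CH2:1]1>>COC[C:4](/[CH:5]=[CH:6]\c1ccccc1)=[CH2:1].[N:3]#[N:7]`, a phenyl group sits on C6 and a methoxymethyl group sits on C4. The step drawn here, read from left to right, is a retro-Diels-Alder loss of dinitrogen from a 3,6-dihydropyridazine to a diene.

Take the reactant as a bench chemist draws it. It is a six-membered ring of four carbons and two nitrogens. The two nitrogens, N3 and N7, stand next to each other and are joined by a double bond. C6 is bonded to N3 and carries the phenyl group and one hydrogen, and it is a stereocentre as drawn. C1 is bonded to N7 and is a plain methylene with two hydrogens. The remaining two ring atoms, C5 and C4, link C6 to C1 and share the ring's carbon-carbon double bond. C5 carries one hydrogen. C4 carries the methoxymethyl group, whose ether oxygen is separated from the ring by one methylene carbon.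

Two ring bonds break, C6-N3 and C1-N7, and this releases the nitrogen pair as dinitrogen, in which N7-N3 rises to a triple bond. On the carbon side, C6-C5 rises to a double bond, C4-C1 rises to a double bond, and C5-C4 drops to a single bond. The ring is gone, and the product is an open-chain diene. C1 is now a terminal methylene, C4 keeps the methoxymethyl group, and C6 is a flat alkene carbon bearing phenyl and hydrogen, drawn cis across its new double bond.

Barriers from the reactant at its lowest located minimum, in electronic energy, in the gas phase, on geometries optimised at B3LYP-D3(BJ)/def2-SVP. The barrier of this step: 8.9 kcal/mol at B3LYP-D3(BJ)/def2-SVP; 14.5 kcal/mol at ωB97M-V/def2-TZVP; the move, +5.6 kcal/mol. Of its class 326 steps are computed alike: for them that move has a median of +3.3 kcal/mol, and eight of ten lie between +2.5 kcal/mol and +4.4 kcal/mol: this step lies over the upper end of that span. A next step of this class computed alike: its barrier at B3LYP-D3(BJ)/def2-SVP plus the class's median, give or take 1.1 kcal/mol, is what to expect at ωB97M-V/def2-TZVP: it held in eight of ten or more of these steps. This step's own sum, 12.2 kcal/mol, misses its barrier at ωB97M-V/def2-TZVP by 2.3 kcal/mol: more than the allowance.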